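`[F:6][C:4][F:3].CC(C)(c1ccoc1)[C:8]#[CH:9]`

Two molecules stand on the left of this step. The carbene carbon C4 carries two fluorine atoms, F6 and F3, and nothing else. In the alkyne, C9 is the terminal carbon and bears a hydrogen, while C8 is bonded to a quaternary carbon that holds two methyl groups and a furan ring. Drawn out, the reaction is `[F:6][C:4][F:3].CC(C)(c1ccoc1)[C:8]#[CH:9]>>CC(C)(c1ccoc1)[C:8]1=[CH:9][C@:4]1([F:6])[F:3]`. The step drawn here, read from left to right, is an addition of a singlet carbene to an alkyne (a cyclopropene forms). Two bonds form, C4-C9 and C4-C8, and both end on the same carbene carbon. In the product, C4, C8 and C9 make a three-membered ring, with a double bond between C8 and C9 where the alkyne had a triple bond; the quaternary carbon stays on C8, and the two fluorine atoms stay on C4.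

The saddle point between these structures and the minima on both sides were optimised at B3LYP-D3(BJ)/def2-SVP, and every other level named below is a single point on those same structures. How high does the barrier stand at that level? What does each other level do to it? And what is the reaction energy at each level? Unless something else is named, barriers are counted from the separated molecules and given in electronic energy, in the gas phase, at B3LYP-D3(BJ)/def2-SVP.

Two of the other levels exchange only the basis set. For the first of them, in electronic energy in the gas phase, the change from B3LYP-D3(BJ)/def2-SVP to B3LYP-D3(BJ)/6-31G(d)//B3LYP-D3(BJ)/def2-SVP lowers the barrier, counted from the separated molecules, by 1.6 kcal/mol. For the second, in electronic energy in the gas phase, the change from B3LYP-D3(BJ)/def2-SVP to B3LYP-D3(BJ)/def2-TZVP//B3LYP-D3(BJ)/def2-SVP raises the barrier, counted from the separated molecules, by 2.8 kcal/mol.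

Three further levels bring a different functional, two of them with a different basis set as well. Taking the first of these, in electronic energy in the gas phase, the change from B3LYP-D3(BJ)/def2-SVP to M06-2X/6-31G(d)//B3LYP-D3(BJ)/def2-SVP raises the barrier, counted from the separated molecules, by 1.6 kcal/mol. With the second, in electronic energy in the gas phase, the change from B3LYP-D3(BJ)/def2-SVP to PBE0-D3(BJ)/def2-TZVP//B3LYP-D3(BJ)/def2-SVP moves the barrier, counted from the separated molecules, by 0.3 kcal/mol: the two values count as about the same. The third keeps the basis set of the geometry's own level, and in electronic energy in the gas phase, the change from B3LYP-D3(BJ)/def2-SVP to ωB97X-D/def2-SVP//B3LYP-D3(BJ)/def2-SVP raises the barrier, counted from the separated molecules, by 3.8 kcal/mol.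

Written out level by level, one set of structures, the saddle point and the minima on both sides as optimised at B3LYP-D3(BJ)/def2-SVP, gives a barrier in electronic energy above the separated molecules in the gas phase of 5.7 kcal/mol at B3LYP-D3(BJ)/def2-SVP, 4.1 kcal/mol at B3LYP-D3(BJ)/6-31G(d), 8.5 kcal/mol at B3LYP-D3(BJ)/def2-TZVP, 7.3 kcal/mol at M06-2X/6-31G(d), 6.0 kcal/mol at PBE0-D3(BJ)/def2-TZVP and 9.5 kcal/mol at ωB97X-D/def2-SVP.

Now the other end of the step, the product set against the separated carbene and alkyne. The geometry's own level assigns the step a reaction energy that comes to -58.4 kcal/mol in electronic energy between the separate, relaxed molecules of the two sides at B3LYP-D3(BJ)/def2-SVP in the gas phase. The two changes of basis set give a reaction energy that comes to -56.3 kcal/mol in electronic energy between the separate, relaxed molecules of the two sides at B3LYP-D3(BJ)/6-31G(d)//B3LYP-D3(BJ)/def2-SVP in the gas phase and a reaction energy that comes to -50.1 kcal/mol in electronic energy between the separate, relaxed molecules of the two sides at B3LYP-D3(BJ)/def2-TZVP//B3LYP-D3(BJ)/def2-SVP in the gas phase. The first of the levels with a different functional gives a reaction energy that comes to -58.7 kcal/mol in electronic energy between the separate, relaxed molecules of the two sides at M06-2X/6-31G(d)//B3LYP-D3(BJ)/def2-SVP in the gas phase. The second gives a reaction energy that comes to -60.5 kcal/mol in electronic energy between the separate, relaxed molecules of the two sides at PBE0-D3(BJ)/def2-TZVP//B3LYP-D3(BJ)/def2-SVP in the gas phase. The third gives a reaction energy that comes to -61.2 kcal/mol in electronic energy between the separate, relaxed molecules of the two sides at ωB97X-D/def2-SVP//B3LYP-D3(BJ)/def2-SVP in the gas phase.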